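Notes to self on the cyanate shift. What the forecaster could see: the two drawn structures, the list of bonds that change, the level and the medium. What it could not see: any number from the calculation.

The structures first. The reactant is `Cc1ccc([C@@H:4]([CH:3]=[CH2:2])[O:9][C:5]#[N:1])cc1`. C4 carries three things besides its hydrogen: the ring with the methyl group opposite, the vinyl group made of C3 and C2, and the oxygen O9. O9 is tied to C5, and C5 is triply bonded to N1. The product is `Cc1ccc(/[CH:4]=[CH:3]/[CH2:2][N:1]=[C:5]=[O:9])cc1`. Here N1 sits on C2, C4 and C3 share the double bond next to the ring, and N1, C5 and O9 stand in a row with two double bonds. Reading one drawing against the other: N1-C2 forms. O9-C4 breaks. C4-C3 rises to a double bond, and C3-C2 drops to a single bond. Going round from N1 through C5, O9, C4, C3 and C2 gives six atoms, and the reacting atoms form a ring of six at the transition state.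

Now the forecast. The forecaster reasoned that both bond changes would happen in a single transition state with nothing in between. It reasoned that C4, next to both the vinyl group and the ring, should carry partial positive charge easily as its bond to oxygen stretches. The forecaster thought the methyl group on the ring would help with that. It reasoned that the fragment of O9, C5 and N1 should take up negative character readily, since it was thought to be turning into a very stable unit. From this the forecaster expected a strongly downhill rearrangement, and it expected the transition state to come early on the path. It also expected the breaking bond to be stretched more than the forming bond is shortened. For O9-C4 the forecaster pictured a bond that would be elongated past a normal single bond but would still count as bonding. For N1-C2 it expected a somewhat longer contact than that. The forecaster argued that an intramolecular step should cost little entropy, so it expected a free-energy barrier that would allow reaction at room temperature.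

On to the calculation, geometry before energy. The reference point for the breaking bond is O9-C4 measuring 1.49 Å at the reactant end of the path. The optimised saddle point has O9-C4 measuring 2.00 Å at the transition state. The forecast of 2.00 Å for O9-C4 came out exactly right, which counts as a hit. The other end of the ring is the contact that becomes N1-C2 measuring 1.44 Å at the product end of the path. At the saddle point the same pair of atoms appears as N1-C2 measuring 2.71 Å at the transition state. On that distance, the forecast of 2.20 Å for N1-C2 came out 0.51 Å too short.

Next question: how far have the bonds come? A convention to fix beforehand: by bond order is meant the Wiberg bond order in the IAO basis, by charge the IAO charge, at B3LYP-D3(BJ)/def2-SVP. The saddle point shows O9-C4 with a bond order of 0.36 at the transition state and N1-C2 with a bond order of 0.10. Put as progress, O9-C4 stands at 57% of its change in bond order, while N1-C2 stands at 10% of its change in bond order. At the transition state, O9-C4 is further along than N1-C2. The bonds that only change order read as C4-C3 with a bond order of 1.25 at the transition state, C3-C2 with a bond order of 1.72 and C5-O9 with a bond order of 1.45. The remaining one in the ring is N1-C5 with a bond order of 2.46. Averaged, the two forming and breaking bonds have made 33% of their change in bond order on average. Where the saddle point sits on the path: the blind forecast that the transition state would be early holds: the transition state is early.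

Charges, each next to its reactant value. For the oxygen I have O9 with a charge of -0.30 e at the reactant end of the path and O9 with a charge of -0.40 e at the transition state. For the nitrogen the pair is N1 with a charge of -0.32 e at the reactant end of the path and N1 with a charge of -0.41 e at the transition state.

Finally the energies. Convention for these: barriers are counted from the minimum at the reactant end of the path; unless something else is named they are given in free energy (low modes after Grimme, 1 M), in the gas phase, at ωB97M-V/def2-TZVP//B3LYP-D3(BJ)/def2-SVP. From end to end the computed path has a -27.3 kcal/mol reaction energy in free energy (low modes after Grimme, 1 M) between the minima at the two ends of the path at ωB97M-V/def2-TZVP//B3LYP-D3(BJ)/def2-SVP in the gas phase. The climb to the saddle point is a barrier in free energy (low modes after Grimme, 1 M) above the minimum at the reactant end of the path at ωB97M-V/def2-TZVP//B3LYP-D3(BJ)/def2-SVP in the gas phase that comes to 14.4 kcal/mol. The blind forecast of 20.0 kcal/mol for the barrier in free energy (low modes after Grimme, 1 M) above the minimum at the reactant end of the path at ωB97M-V/def2-TZVP//B3LYP-D3(BJ)/def2-SVP in the gas phase came out 5.6 kcal/mol too high.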